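Eyes on the board, everyone: `C[S:8][O:1][C@@H:2](c1ccccc1)[C:4]#[CH:6]>>C[S@:8]([CH:6]=[C:4]=[CH:2]c1ccccc1)=[O:1]`. What did the forecaster think on seeing these structures? The forecaster thought of one cyclic movement through S8, O1, C2, C4 and C6 with no intermediate on the way.

As drawn, from left to right, this step is a [2,3]-sigmatropic rearrangement of a propargylic sulfenate to an allenyl sulfoxide.

Now read the drawing with me. S8 carries a methyl group and is bonded to O1, and O1 is bonded to C2. C2 bears the phenyl ring and the alkyne carbon C4, and C4 is triply bonded to the terminal carbon C6. In the product S8 is bonded to C6 and to O1, and C2 has lost O1. You can say it bond by bond: C6-S8 forms and C2-O1 breaks. C4-C2 rises to a double bond, O1-S8 rises to a double bond, and C6-C4 goes from the triple bond of the alkyne to a double bond of the allene.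

How high would the forecaster put the barrier? The forecaster reasoned that the step should release energy. It argued that the sulfenate oxygen-sulfur single bond would become the strong sulfur-oxygen bond of a sulfoxide. It expected the new allene to gain conjugation with the phenyl ring. The forecaster inferred its barrier from that driving force and from the soft, polarizable sulfur atom.

And the geometry of the transition state? The forecaster thought an exothermic step should keep the transition state from being late. It reasoned that the cyclic arrangement would force progress in both bonds at once. It pictured C2-O1 already stretched at that point. It expected C6-S8 to stay long because of the large, soft sulfur atom. It concluded that the transition state would be central.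

Now take the calculation, one quantity at a time. What follows is electronic energy at ωB97M-V/def2-TZVP on geometries from B3LYP-D3(BJ)/def2-SVP in the gas phase, with each barrier counted from the reactant at its lowest located minimum, wherever nothing else is named. Start with the two ends of the step, where the calculation has a reaction energy of -5.3 kcal/mol at ωB97M-V/def2-TZVP//B3LYP-D3(BJ)/def2-SVP in the gas phase, in electronic energy, between the reactant and the product, each at its lowest located minimum. And the climb between them? The calculation arrives at a barrier of 22.3 kcal/mol at ωB97M-V/def2-TZVP//B3LYP-D3(BJ)/def2-SVP in the gas phase, in electronic energy, above the reactant at its lowest located minimum. The blind forecast of 17.0 kcal/mol for the barrier in electronic energy above the reactant at its lowest located minimum at ωB97M-V/def2-TZVP//B3LYP-D3(BJ)/def2-SVP in the gas phase proved 5.3 kcal/mol too low.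

Which geometry goes with that climb? For the bond that breaks, you have C2-O1 measuring 1.45 Å at the reactant end of the path and C2-O1 measuring 1.94 Å at the transition state. The forecast of 2.00 Å for C2-O1 proved 0.06 Å too long, which counts as a hit. Now the bond that forms, where you see C6-S8 measuring 1.85 Å at the product end of the path and C6-S8 measuring 2.55 Å at the transition state. The forecast of 2.40 Å for C6-S8 proved 0.15 Å too short, which counts as a hit.

How far has each bond come? The charges are IAO charges and the bond orders are of Wiberg's kind, in the IAO basis, at B3LYP-D3(BJ)/def2-SVP. The breaking bond shows a C2-O1 bond order of 0.44 at the transition state, and the forming bond shows a C6-S8 bond order of 0.26. Along the rest of the ring you find a C4-C2 bond order of 1.31, an O1-S8 bond order of 1.13 and a C6-C4 bond order of 2.52.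

Where does the charge go? On sulfur you see S8 with a charge of 0.33 e at the reactant end of the path and S8 with a charge of 0.62 e at the transition state. Its oxygen neighbour gives O1 with a charge of -0.50 e at the reactant end of the path and O1 with a charge of -0.65 e at the transition state. For the benzylic carbon, the pair is C2 with a charge of 0.08 e at the reactant end of the path and C2 with a charge of -0.02 e at the transition state.

Put the two bonds on a common scale now. C2-O1 stands at 53% of its change in bond order, and C6-S8 stands at 32% of its change in bond order. C2-O1 is further along than C6-S8 at the transition state. On average the two forming and breaking bonds stand at 42% of their change in bond order at the transition state, and the calculation adds a synchronicity of 0.76 at the transition state. On the look of the transition state, the blind forecast that the transition state would be central holds: this is a central transition state.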